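Student: How high is the barrier when `NNC(=O)C=O` gives up carbon monoxide, and how near to it does somebody come who sees only the drawings?

The forecaster could see the drawn structures of both sides, the bonds that change, and the method to be used. It could see no energy, no length and no bond order. The whole step is `N[NH:7][C:4](=[O:8])[CH:1]=O>>[O+:8]#[C-:4].N[NH:7][CH:1]=O`. In the reactant `N[NH:7][C:4](=[O:8])[CH:1]=O`, N7 is bonded to C4, C4 carries O8, and C4 is bonded to the aldehyde carbon C1. In the products `[O+:8]#[C-:4]` and `N[NH:7][CH:1]=O`, N7 is bonded to C1 and the two atoms C4 and O8 are a molecule of their own. Read off the drawings, N7-C1 forms, C4-C1 breaks and N7-C4 breaks. The three reacting atoms N7, C4 and C1 make a ring of three atoms at the transition state.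

From the structures the forecaster pictured a shift of nitrogen from one carbon to its neighbour through that small ring. The forecaster reasoned that the nitrogen would have to bridge both carbons at a very acute angle. It thought that the lone pair on nitrogen, shared with the amide carbonyl in the reactant, would have to be redirected. The forecaster argued that the amino group and the amide conjugation should help the reactant more than the bridged arrangement, so it expected a costly step. For the geometry, the forecaster expected the breaking bond from nitrogen to be stretched beyond its amide length, and it expected the new bond from nitrogen to be the longer of the two. The forecaster judged that the two sides should lie close in energy, so it expected a transition state that is neither early nor late.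

Now the ring itself. For its three edges the calculation gives 1.68 Å for N7-C1 and 1.69 Å for C4-C1 and 1.73 Å for N7-C4 at the transition state. Lengths alone leave open what share of its change each bond has made, and for that a convention is needed: the charges are IAO charges and the bond orders are of Wiberg's kind, in the IAO basis, at B3LYP-D3(BJ)/def2-SVP on the data set's geometries. On the two bonds at nitrogen: N7-C1 has made 49% of its change in bond order at the transition state, and N7-C4 has made 51% of its change in bond order. On the bond between the two carbons: C4-C1 has made 28% of its change in bond order. On the two breaking bonds: N7-C4 is further along than C4-C1 at the transition state. Over the ring as a whole, the three forming and breaking bonds have made 43% of their change in bond order on average at the transition state. For the departing carbonyl the calculation gives C4-O8 with a bond order of 2.10.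

With the geometry in hand, your question about the height can be taken up, and here too a convention applies: barriers are counted from the reactant as the data set optimised it on its own; unless something else is named they are given in electronic energy, in the gas phase, at B3LYP-D3/TZVP. The RGD1 data set reports no path followed from this saddle point at a DFT level; it assigned the saddle point to this reaction with a trained classifier; the energies, at B3LYP-D3/TZVP, are the set's own, and the bond orders and charges are ours, at B3LYP-D3(BJ)/def2-SVP on the set's geometries. For the climb the calculation gives a barrier in electronic energy at B3LYP-D3/TZVP in the gas phase (above the reactant as the data set optimised it on its own) that comes to 66.0 kcal/mol. Between the two sides it gives a reaction energy of 3.1 kcal/mol in electronic energy at B3LYP-D3/TZVP in the gas phase (between the molecules of the two sides, each as the data set optimised it on its own). For the way back, carbon monoxide inserting again, it gives a reverse barrier of 62.9 kcal/mol in electronic energy at B3LYP-D3/TZVP in the gas phase (above the separate products, each as the data set optimised it on its own).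

That leaves the comparison you asked for, item by item. On the height: the blind forecast of 58.0 kcal/mol for the barrier in electronic energy at B3LYP-D3/TZVP in the gas phase (above the reactant as the data set optimised it on its own) lies 8.0 kcal/mol under the calculated value. On the forming bond: the blind forecast of 1.90 Å for N7-C1 at the transition state is 0.22 Å longer than the calculated value. On the breaking bond at nitrogen: the forecast of 1.70 Å for N7-C4 is 0.03 Å shorter than the calculated value and counts as a hit. On the position of the saddle point: the blind forecast that the transition state would be central holds: the transition state is central.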